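Look at the reaction as drawn before anything else: `O=[C:4]([N:6]=[N+:7]=[N-:9])[CH2:1]CC(F)F>>[N:9]#[N:7].O=[C:4]=[N:6][CH2:1]CC(F)F`. What sits on the reacting atoms? Start at C4. C4 is a carbonyl carbon: it carries a doubly bonded oxygen, and its other two neighbours are N6 and C1. N6 is the inner nitrogen of an azide group, the chain of three nitrogens N6, N7 and N9, with a formal positive charge on N7 and a formal negative charge on N9. That makes the reactant `[N-:9]=[N+:7]=[N:6][C:4](=O)[CH2:1]CC(F)F` an acyl azide. And C1? C1 is a methylene carbon with two hydrogens, bonded to C4 on one side and to a second methylene group on the other. That second methylene bears a difluoromethyl group, and the carbon with the two fluorine atoms stands two bonds away from C1. The fluorines sit on an unlabelled carbon, outside the set of reacting atoms.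

As drawn, from left to right, this step is a Curtius rearrangement.

What do you find on the product side? One product is `[N:9]#[N:7]`, dinitrogen, built from N7 and N9. The other is `O=[C:4]=[N:6][CH2:1]CC(F)F`, an isocyanate: the oxygen is still on C4, C4 is doubly bonded to N6, and N6 now carries C1 with the whole fluorinated chain.

Which bonds change? Compare the two sides atom by atom. The bond C1-N6 forms. The bond C1-C4 breaks. The bond N6-N7 breaks as well. The bond C4-N6 rises to a double bond, and the bond N7-N9 rises to a triple bond. That is one bond formed, two broken and two raised in order, all in the same step.

Now take each reacting atom in turn. C1 has changed one neighbour: it keeps its two hydrogens and the second methylene group, and its remaining bond now goes to N6 in place of C4. C4 ends with two neighbours, the oxygen and N6. N6 enters bonded to C4 and N7, and it ends bonded to C4 and C1. N7 and N9 depart as a separate neutral molecule. Both products, as drawn, carry no formal charges.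

A bond's progress is the share made of its change in Wiberg bond order from end to end of the path; the energies, electronic, in the gas phase, at B3LYP-D3(BJ)/def2-SVP, count from the minimum at the reactant end of the path. 36.7 kcal/mol is the barrier, -44.7 kcal/mol the reaction energy. The saddle point has C1-N6 at 2.17 Å (bond order 0.17), C1-C4 at 1.59 Å (bond order 0.78) and N6-N7 at 1.83 Å (bond order 0.45). On the mean the three forming and breaking bonds have come 36% of their way at the saddle point; the 165 steps of its class computed alike show a median of 35%, eight of ten between 33% and 36%: this step lies at the upper edge of that span. Of these steps the half with a reaction energy of -47.7 kcal/mol or under has its saddle points at a median of 35%, the other half at 35%: in this class the two halves do not part clearly; this step is of the less downhill half. From class to class: of the 87 classes computed alike, the third whose median reaction energies are the most downhill (-107.9 kcal/mol to -31.5 kcal/mol) has its classes' saddle points at a median of 27%, the middle third 39%, the third at the uphill end (-9.5 kcal/mol to +39.7 kcal/mol) 51%; this step's class, at -47.7 kcal/mol, is of the first third; for related steps textbooks know this direction, the more downhill the earlier the saddle point, as the Hammond postulate. On the same geometries the more reliable ωB97M-V/def2-TZVP gives this step a barrier of 28.1 kcal/mol and a reaction energy of -52.4 kcal/mol. At ωB97M-V/def2-TZVP the median reaction energy for this step's class would be about -56 kcal/mol in place of -47.7 kcal/mol.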